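`C[S@+:2]([CH-:5]C#N)[CH:1]1CCC[CH2:7]1`

I start with the drawing. Sulfur S2 carries a positive charge and three carbons: a methyl group, ring carbon C1 of the cyclopentyl group, and C5. C5 carries a negative charge, one hydrogen and the cyano group. C7 is the ring carbon bonded to C1, and it holds H7. So the ylide carbon and a hydrogen on the ring are both within reach of the same sulfur substituents, one and three bonds out from S2.

The step as drawn is `C[S@+:2]([CH-:5]C#N)[CH:1]1CCC[CH2:7]1>>C[S:2][CH2:5]C#N.C1C[CH:1]=[CH:7]C1`.

I read the changes off the two sides. H7-C5 forms. H7-C7 breaks. C1-S2 breaks. C7-C1 rises to a double bond. Sulfur ends up neutral, in a sulfide, and the ring ends up as an alkene.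

As drawn, from left to right, this step is an alpha',beta elimination of a free sulfonium ylide over five centres, the ylide carbon taking the beta hydrogen, giving an alkene and a sulfide.

The saddle point and the minima on both sides were optimised at B3LYP-D3(BJ)/def2-SVP in gas phase. Every other level is a single point on those structures. Two questions are open. How high is the barrier for this step? And how many kilocalories separate the two sides?

What follows is electronic energy at B3LYP-D3(BJ)/def2-SVP in the gas phase, with each barrier counted from the reactant at its lowest located minimum, wherever nothing else is named.

I begin at the level of the geometry, where the calculation finds a 15.7 kcal/mol barrier at B3LYP-D3(BJ)/def2-SVP in the gas phase, in electronic energy, above the reactant at its lowest located minimum. For the two sides, I note a reaction energy of -12.8 kcal/mol at B3LYP-D3(BJ)/def2-SVP in the gas phase, in electronic energy, between the separate, relaxed molecules of the two sides.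

Now I change the basis set and keep everything else. This single point yields a 19.4 kcal/mol barrier at B3LYP-D3(BJ)/def2-TZVP//B3LYP-D3(BJ)/def2-SVP in the gas phase, in electronic energy, above the reactant at its lowest located minimum. Across the step it has a reaction energy of -11.7 kcal/mol at B3LYP-D3(BJ)/def2-TZVP//B3LYP-D3(BJ)/def2-SVP in the gas phase, in electronic energy, between the separate, relaxed molecules of the two sides. Set against B3LYP-D3(BJ)/def2-SVP, B3LYP-D3(BJ)/def2-TZVP//B3LYP-D3(BJ)/def2-SVP raises the barrier, counted from the reactant at its lowest located minimum, by 3.7 kcal/mol; both barriers are in electronic energy in the gas phase.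

Two levels remain, and they share one basis set. I take B3LYP/6-31G(d) next. Here I write down a 15.2 kcal/mol barrier at B3LYP/6-31G(d)//B3LYP-D3(BJ)/def2-SVP in the gas phase, in electronic energy, above the reactant at its lowest located minimum. Its value for the two sides is a reaction energy of -24.3 kcal/mol at B3LYP/6-31G(d)//B3LYP-D3(BJ)/def2-SVP in the gas phase, in electronic energy, between the separate, relaxed molecules of the two sides. Set against B3LYP-D3(BJ)/def2-SVP, B3LYP/6-31G(d)//B3LYP-D3(BJ)/def2-SVP moves the barrier, counted from the reactant at its lowest located minimum, by 0.5 kcal/mol: the two values count as about the same; both barriers are in electronic energy in the gas phase.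

Then I go to M06-2X/6-31G(d). On these structures I find a 21.1 kcal/mol barrier at M06-2X/6-31G(d)//B3LYP-D3(BJ)/def2-SVP in the gas phase, in electronic energy, above the reactant at its lowest located minimum. The two sides stand at a reaction energy of -15.8 kcal/mol at M06-2X/6-31G(d)//B3LYP-D3(BJ)/def2-SVP in the gas phase, in electronic energy, between the separate, relaxed molecules of the two sides. Set against B3LYP-D3(BJ)/def2-SVP, M06-2X/6-31G(d)//B3LYP-D3(BJ)/def2-SVP raises the barrier, counted from the reactant at its lowest located minimum, by 5.4 kcal/mol; both barriers are in electronic energy in the gas phase.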